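Two bonds have to break in the reaction `c1cc(-c2ncco2)cc([C:9]2=[CH:5][C:6](=[O:2])[C:10](=[O:4])[O:7]2)c1>>c1cc(-c2ncco2)cc([C:9]([CH:5]=[C:6]=[O:2])=[O:7])c1.[C-:10]#[O+:4]`: O7-C10 and C10-C6. No bond forms between atoms that stand apart in the reactant. Both breaking bonds are ring bonds at C10, so this one carbon leaves the ring and takes with it O4 and nothing else. The reactant, `[O:2]=[C:6]1[CH:5]=[C:9](c2cccc(-c3ncco3)c2)[O:7][C:10]1=[O:4]`, has a five-membered ring made of C9, C5, C6, C10 and O7. C6 and C10 are neighbouring carbonyl carbons, bearing O2 and O4, and O7 is the ring oxygen, joined to C10 as in an enol ester. C5 carries one hydrogen and forms the ring's double bond to C9. C9 carries the aryl group, a benzene ring with an oxazole ring in the meta position, attached through the carbon between the oxazole nitrogen and oxygen. The benzene and oxazole rings keep all their bonds. The remaining changes can be worked out by counting bonds around the opened ring. Once detached from C10, O7 is left with one bond, to C9, and O7-C9 rises to a double bond, which makes a ketone carbonyl next to the aryl group. C9 then has one bond too many, so C5-C9 drops to a single bond. C6, detached from C10, has a free valence, and so does C5, so C6-C5 rises to a double bond. C6 now has double bonds to C5 and to O2, the ketene unit of `O=C=CC(=O)c1cccc(-c2ncco2)c1`. C10 has lost both of its single bonds and departs with O4 alone; C10-O4 rises to a triple bond, and the fragment is carbon monoxide, `[C-:10]#[O+:4]`, drawn with a formal negative charge on C10 and a formal positive charge on O4. All of this belongs to the same step.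

Each number in a solvent rests on single points at the gas-phase geometries, in electronic energy at B3LYP-D3(BJ)/def2-SVP, and is set against the gas phase; the barrier is counted from the minimum at the reactant end of the path; up to 0.5 kcal/mol counts as about the same. For this fragmentation of the ring, the calculation gives a barrier of 28.1 kcal/mol in the gas phase. For acetonitrile, the conductor-like model raises the barrier by 3.4 kcal/mol; SMD raises it by 4.6 kcal/mol. For toluene, the conductor-like model raises the barrier by 1.8 kcal/mol; SMD raises it by 2.9 kcal/mol. In the conductor-like model the barrier comes out 1.6 kcal/mol higher in acetonitrile than in toluene. The charges are IAO charges. The labelled atoms are the ring atoms C5, C6, C9, C10 and O7 of the reactant and the carbonyl oxygens O2 and O4, and the bonds that change at them are O7-C10, C10-C6, O7-C9, C10-O4, C6-C5, C5-C9 and O2-C6. At the transition state the labelled atoms bear about as much charge, signs aside, as at the reactant end of the path. Take 100 steps computed alike whose labelled atoms bear about as much charge, signs aside, at the transition state: acetonitrile in the conductor-like model lowers the barrier in 46 of them, leaves it about the same in 36 and raises it in 18; this step is among the 18 with the higher barrier; in SMD acetonitrile raises this step's barrier.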